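`N/[CH:9]=[N:3]/[C-:5]=[NH2+].O=[CH2:1]`

The forecaster thought first of a carbene hiding in the drawn charges at C5. I follow that thought before I look at any number. The forecaster pictured one event with two bonding changes in it. It reasoned that H1 would go to C5 by way of an empty orbital on that carbon. It thought that the amino group on C9 should let C9 attack C1 once electrons are pushed through N3, a mistaken premise, since that group builds up electron density on N3 rather than making C9 nucleophilic.

Then the cost. The forecaster argued that the hydrogen sits in a strong bond of an aldehyde, so that its cleavage should have gone some way at the top of the climb. It expected this cleavage to make up the main part of the barrier. It reasoned that turning a carbene into ordinary bonds should release energy, and that this would pull the barrier down somewhat. It thought that organising the cyclic arrangement should keep the barrier from being trivial. The forecaster concluded that the barrier would be moderate. It expected a noticeably stretched bond from C1 to H1 and a still long contact from C9 to C1. It judged that the geometry should lie midway between the two ends, a central transition state.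

Now I fix the names. In the calculation partner A is `N/[CH:9]=[N:3]/[C-:5]=[NH2+]`, which bears N3, C5 and C9, and partner B is `[CH2:1]=O`, which bears C1 and H1. The whole step is `N/[CH:9]=[N:3]/[C-:5]=[NH2+].O=[CH2:1]>>N/[CH:5]=[N:3]/[CH:9](N)[CH:1]=O`. I read the drawing. C5-H1 forms. C9-C1 forms. C1-H1 breaks. The reacting atoms C1, H1, C5, N3 and C9 close a ring of five at the saddle point. I also note that the path has a single stage.

I start with geometry. The bond that breaks begins with a C1-H1 distance of 1.12 Å at the reactant end of the path. The optimised saddle point has a C1-H1 distance of 1.31 Å at the transition state. On this stretch, the forecast of 1.30 Å for C1-H1 was 0.01 Å too short, which counts as a hit.

Next the carbon-carbon contact. I find a C9-C1 distance of 2.17 Å, and the path ends with a C9-C1 distance of 1.53 Å at the product end of the path. The blind forecast of 2.02 Å for C9-C1 at the transition state was 0.15 Å too short, which counts as a hit.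

The hydrogen's new bond is left. The saddle point shows a C5-H1 distance of 1.49 Å, against a C5-H1 distance of 1.11 Å at the product end of the path. What moves in the imaginary mode? There is a single imaginary frequency of 1084i cm-1. Within it, C1-H1 makes up 51% of the stretching of the three forming and breaking bonds in the imaginary mode, and C5-H1 makes up 47% of the stretching of the three forming and breaking bonds in the imaginary mode. For the third bond, C9-C1 makes up 2% of the stretching of the three forming and breaking bonds in the imaginary mode.

Now the energy. I need a convention: the level is ωB97M-V/def2-TZVP//B3LYP-D3(BJ)/def2-SVP in the gas phase and the energies are given in electronic energy, unless something else is named; a barrier is counted from the separated molecules. What does each partner pay to reach the saddle-point shape? Bending costs 22.6 kcal/mol of electronic energy to distort partner A into its transition-state shape at B3LYP-D3(BJ)/def2-SVP in the gas phase. The aldehyde needs 14.5 kcal/mol of electronic energy to distort partner B into its transition-state shape at B3LYP-D3(BJ)/def2-SVP in the gas phase. Against these stands an electronic interaction energy of -24.6 kcal/mol between the two distorted partners at the transition state at B3LYP-D3(BJ)/def2-SVP in the gas phase. At this level partner A costs more to distort than the aldehyde, so the guess that C1-H1 cleavage would be the main cost does not hold. The climb itself I take across the methods: on the geometries optimised at B3LYP-D3(BJ)/def2-SVP, the saddle point's and those of the minima on both sides, the barrier in electronic energy above the separated molecules in the gas phase comes to 12.4 kcal/mol at B3LYP-D3(BJ)/def2-SVP, 19.2 kcal/mol at M06-2X/def2-TZVP and 19.7 kcal/mol at ωB97M-V/def2-TZVP. As for that height, the blind forecast of 28.0 kcal/mol for the barrier in electronic energy above the separated molecules at ωB97M-V/def2-TZVP//B3LYP-D3(BJ)/def2-SVP in the gas phase was 8.3 kcal/mol too high.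

How far have the bonds come? A second convention: bond orders are Wiberg bond orders in the IAO basis and charges are IAO charges, at B3LYP-D3(BJ)/def2-SVP. I go bond by bond. C1-H1 has made 41% of its change in bond order at the transition state. C5-H1 has made 41% of its change in bond order. C9-C1 has made 33% of its change in bond order. Over the set, the three forming and breaking bonds have made 38% of their change in bond order on average. That brings me to where the saddle point lies along the path: the blind forecast that the transition state would be central does not hold: the transition state is early.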